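The forecaster's opening thought on seeing `CS[C:3](=[S:5])[O:2][CH2:8][C@H:6](C)c1ccccc1>>CS[C:3]([SH:5])=[O:2].C[C:6](c1ccccc1)=[CH2:8]` went to a single ring of atoms.

As drawn, from left to right, this step is a Chugaev elimination.

What does the drawing itself say? In the reactant, C3 carries a sulfur with a methyl group, a double bond to S5 and a single bond to O2. O2 is joined to the methylene carbon C8, and C8 is joined to C6, which bears a methyl group, a phenyl ring and H6. On the product side the former H6 sits on S5, C3 has its double bond to O2, and a double bond joins C6 and C8. So H6-S5 forms, while H6-C6 and C8-O2 break. O2-C3 rises to a double bond, C3-S5 drops to a single bond and C6-C8 rises to a double bond.

What should the path look like? The forecaster reasoned that S5 would reach over for H6 as C8-O2 stretched and broke. It pictured one cyclic transition state with six atoms in the ring. Electrons should simply shift around that ring with no ions forming.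

How high should the barrier be? The forecaster argued that the groups on C6 would be favorable. The bond from C6 to H6 should be comparatively weak on a tertiary carbon that also carries the phenyl ring. C6 should gain stabilization by conjugating with that ring as the alkene formed. The forecaster thought that the methyl group would further stabilize the double bond. S5 was thought to be soft and polarizable enough to reach H6 with ease. The forecaster concluded that the barrier would land below that of a plain primary alkyl analogue.

Where should the transition state lie? The forecaster reasoned that the polar C8-O2 bond would get help from the incipient carbonyl at C3. H6-C6 was thought to be clearly stretched as well. H6 should stand about midway toward S5. Both bonds should be broken to a like degree, and the forecaster judged that the transition state would lie in the middle of the path.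

How high is the climb? The level is ωB97M-V/def2-TZVP//B3LYP-D3(BJ)/def2-SVP in the gas phase and the energies are given in electronic energy, unless something else is named; a barrier is counted from the reactant at its lowest located minimum. The overall balance of the step is a reaction energy in electronic energy between the separate, relaxed molecules of the two sides at ωB97M-V/def2-TZVP//B3LYP-D3(BJ)/def2-SVP in the gas phase that comes to 9.8 kcal/mol. The climb to the transition state comes out as a barrier of 43.4 kcal/mol in electronic energy above the reactant at its lowest located minimum at ωB97M-V/def2-TZVP//B3LYP-D3(BJ)/def2-SVP in the gas phase. The blind forecast of 32.0 kcal/mol for the barrier in electronic energy above the reactant at its lowest located minimum at ωB97M-V/def2-TZVP//B3LYP-D3(BJ)/def2-SVP in the gas phase was 11.4 kcal/mol too low.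

What lies between the two sides? The path has a single stage. Along the path H6-C6 and H6-S5 change together.

What happens to the bond that holds H6? The calculation starts from H6-C6 measuring 1.10 Å at the reactant end of the path and arrives at H6-C6 measuring 1.25 Å at the transition state. The forecast of 1.38 Å for H6-C6 was 0.13 Å too long.

And the bond between the chain and the oxygen? The optimised structures have C8-O2 measuring 1.44 Å at the reactant end of the path and then C8-O2 measuring 2.00 Å at the transition state. The forecast of 2.05 Å for C8-O2 was 0.05 Å too long, which counts as a hit.

What of the sulfur side of H6? The computed path has H6-S5 measuring 1.79 Å and then H6-S5 measuring 1.35 Å at the product end of the path. Within the ring the transition state holds an angle H6-C6-C8-O2 of 1° at the transition state.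

The charges are IAO charges and the bond orders are of Wiberg's kind, in the IAO basis, at B3LYP-D3(BJ)/def2-SVP. At the centre of the event the calculation has H6-S5 with a bond order of 0.33 at the transition state, H6-C6 with a bond order of 0.55 and C8-O2 with a bond order of 0.37. Around the ring stand C6-C8 with a bond order of 1.28, O2-C3 with a bond order of 1.48 and C3-S5 with a bond order of 1.31. On the two heteroatoms, O2 shows a charge of -0.30 e on O2 at the reactant end of the path and then a charge of -0.41 e on O2 at the transition state, and S5 shows a charge of -0.20 e on S5 at the reactant end of the path and then a charge of -0.17 e on S5 at the transition state.

How far has each bond come? H6-S5 has made 34% of its change in bond order, H6-C6 has made 40% of its change in bond order, and C8-O2 has made 58% of its change in bond order. The three forming and breaking bonds have made 44% of their change in bond order on average. The three bonds show a synchronicity of 0.84 at the transition state. The blind forecast that the transition state would be central holds: this is a central transition state.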